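Which bonds change between the labelled atoms in the step `C[C:9](=[CH2:3])[CH-:5][N+:1]#[C:6]c1c(F)c(F)c(F)c(F)c1F>>C[C:9]1=[CH:5][N:1]=[C:6](c2c(F)c(F)c(F)c(F)c2F)[CH2:3]1`, and what barrier does the calculation give for it? The reacting carbon C6 bears a pentafluorophenyl ring and stands in a triple bond to N1, which carries the formal positive charge. N1 is also bonded to C5, a carbon with one hydrogen and the formal negative charge. C5 is bonded to C9, which bears a methyl group and is joined by a double bond to C3, a terminal methylene carbon. The reactant is an open chain of five reacting atoms, C3, C9, C5, N1 and C6, with its two formal charges on neighbouring atoms. The step drawn here, read from left to right, is a 1,5-electrocyclisation of a C-vinyl nitrile ylide. One bond forms: C6-C3 joins the two ends of the chain. C5-C9 rises to a double bond, and C9-C3 drops to a single bond. The triple bond between N1 and C6 becomes a double bond, and both formal charges are gone. What is new in the neutral product `C[C:9]1=[CH:5][N:1]=[C:6](c2c(F)c(F)c(F)c(F)c2F)[CH2:3]1` is a five-membered ring of four carbons and one nitrogen, in which C3 is a methylene carbon bonded to C6 and C9. Gas phase, electronic energies, barriers from the reactant at its lowest located minimum; the geometries come from B3LYP-D3(BJ)/def2-SVP. At B3LYP-D3(BJ)/def2-SVP this step's barrier is 14.2 kcal/mol, at ωB97M-V/def2-TZVP 11.3 kcal/mol: a move by -2.9 kcal/mol. The median move among 145 steps of its class computed alike is -2.7 kcal/mol; between -3.6 kcal/mol and -2.0 kcal/mol fall eight of ten moves: this step lies inside that span. The ωB97M-V/def2-TZVP barrier of a next step computed alike is estimated from its B3LYP-D3(BJ)/def2-SVP barrier by adding the class's median, and 0.9 kcal/mol is the allowance: in eight of ten cases or more a counted step stayed within the allowance. The bare distance between this step's two barriers is 2.9 kcal/mol; the sum with the median, 11.5 kcal/mol, is 0.2 kcal/mol off, within the allowance. This step is one of the 145 steps counted.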